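In `COC(=O)[N-:3]/[N+:1](C)=[N:7]/C.FC(F)[C:8]#[CH:4]>>COC(=O)[N:3]1[N:1](C)[N:7](C)[CH:4]=[C:8]1C(F)F` two bonds have to be made, N7-C4 and N3-C8, and none has to be broken outright. N7-N1 drops to a single bond, and C4-C8 goes from a triple bond to a double bond. As drawn, from left to right, this step is a 1,3-dipolar cycloaddition of an azimine to an alkyne.

Let us read the two partners, and you should keep a finger on the drawing as we do. In `C/[N:7]=[N+:1](\C)[N-:3]C(=O)OC` you have a chain of three nitrogens. N3 at one end carries the formal negative charge and the methoxycarbonyl group. N1 in the middle carries the formal positive charge and a methyl group. N7 at the other end carries a methyl group of its own. In `[CH:4]#[C:8]C(F)F` the triple bond runs between C4, the terminal carbon with its hydrogen, and C8, which bears the difluoromethyl group.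

Which end of the chain goes to which end of the alkyne? You can read that off the drawn product, `COC(=O)[N:3]1[C:8](C(F)F)=[CH:4][N:7](C)[N:1]1C`. N7 is joined to C4 and N3 is joined to C8, so a ring of five atoms closes: N3, N1, N7, C4 and C8. Three of these atoms come from the chain and two from the alkyne. Every substituent stays on the atom that brought it, and the formal charges are gone.

That leaves three questions open for you. How high is the barrier? Where does the transition state lie? And do N7-C4 and N3-C8 change together, or one after the other?

We need two conventions for the walk along the path. Energies are given in electronic energy at B3LYP-D3(BJ)/def2-SVP in the gas phase, unless something else is named, and a barrier is counted from the complex of the two partners. By bond order is meant the Wiberg bond order in the IAO basis, by charge the IAO charge.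

Now go to the transition state and look at the two gaps that have to close, N7 to C4 and N3 to C8. In the calculation, at 39% of the stretch of the path in which the bonds change the electronic energy at B3LYP-D3(BJ)/def2-SVP in the gas phase is 12.6 kcal/mol above the complex of the two partners, with N7-C4 at 2.11 Å (bond order 0.35), N3-C8 at 2.23 Å (0.27).

How high is the barrier, then? The climb comes out as a barrier of 12.6 kcal/mol in electronic energy above the complex of the two partners at B3LYP-D3(BJ)/def2-SVP in the gas phase. Beside it stands a barrier of 14.9 kcal/mol in electronic energy above the complex of the two partners at ωB97M-V/def2-TZVP//B3LYP-D3(BJ)/def2-SVP in the gas phase.

And where on the path are we? The transition state lies at 39% of the stretch of the path in which the bonds change. What do the changing bonds tell you about that position? Judged by how far the bond changes have come, the transition state is early.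

Now the third question: what about the two new bonds, measured against each other? N7-C4 and N3-C8 are about equally far along at the transition state. Follow each of them on its own along the path. N7-C4 is half changed at 54% of the stretch of the path in which the bonds change. N3-C8 is half changed at 57% of that stretch. How many stages does the path have? The path runs in one stage.

Now pass over the barrier and look at the same two bonds once more, on the far side of the transition state. The computed path has this to offer: at 97% of the stretch of the path in which the bonds change the electronic energy at B3LYP-D3(BJ)/def2-SVP in the gas phase is 35.4 kcal/mol below the complex of the two partners, with N7-C4 at 1.43 Å (bond order 1.10), N3-C8 at 1.55 Å (0.91). At 97% of that stretch the path is not yet at its end: the energy there lies 17.9 kcal/mol above the minimum at the product end of the path. The step has a -53.3 kcal/mol reaction energy in electronic energy between the minima at the two ends of the path at B3LYP-D3(BJ)/def2-SVP in the gas phase.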